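Start with the drawing. In the azide `COC(=O)[N:6]=[N+:7]=[N-:2]` the ester group sits on N6, N7 stands in the middle of the three nitrogens, and N2 is the open terminal end. In `CC(=O)O[CH:9]=[CH2:1]` the acetate oxygen sits on C9, while C1 is a bare methylene end joined to C9 by the double bond.

Each end of the azide can meet each end of the double bond, so two ring closures are open. The substituted carbon at terminal nitrogen path runs as `COC(=O)[N:6]=[N+:7]=[N-:2].CC(=O)O[CH:9]=[CH2:1]>>COC(=O)[N:6]1[N:7]=[N:2][C@@H:9](OC(C)=O)[CH2:1]1`. In it N6-C1 and N2-C9 form. The carbon bearing the acetate ends up on the terminal nitrogen, and the product is `COC(=O)N1C[C@H](OC(C)=O)N=N1`. The substituted carbon at substituted nitrogen path runs as `COC(=O)[N:6]=[N+:7]=[N-:2].CC(=O)O[CH:9]=[CH2:1]>>COC(=O)[N:6]1[N:7]=[N:2][CH2:1][C@@H:9]1OC(C)=O`. There N6-C9 and N2-C1 form, the carbon bearing the acetate ends up on the nitrogen bearing the ester group, and the product is `COC(=O)[N:6]1[N:7]=[N:2][CH2:1][C@@H:9]1OC(C)=O`. Both products are five-membered rings built from N6, N7, N2 and the two carbons. On both paths C1-C9 drops to a single bond, and N6-N7 drops to a single bond. The atoms are the same; the pairing differs.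

The forecaster thought that the ester group would pull electron density out of the azide. The forecaster reasoned that the oxygen on C9 would feed electron density into the double bond. It reasoned that the main contact should then be between the filled orbital of the vinyl ester and the empty orbital of the azide. The forecaster expected the largest lobe of that filled orbital on C1, and it expected the empty orbital to be concentrated on N2. Matching those lobes should pair C1 with N2 and leave C9 to close onto N6. The opposite pairing would be mismatched in polarity and should raise the barrier. The forecaster expected that the substituted carbon at substituted nitrogen path would have the lower barrier, and that it would lie below the other by a clear margin.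

The setting, unless another is named: electronic energy, ωB97M-V/def2-TZVP//B3LYP-D3(BJ)/def2-SVP, the gas phase, with a barrier measured from the separated molecules. The blind forecast that the substituted carbon at substituted nitrogen path would have the lower barrier holds: the barrier in electronic energy above the separated molecules at ωB97M-V/def2-TZVP//B3LYP-D3(BJ)/def2-SVP in the gas phase on the substituted carbon at terminal nitrogen path, 23.3 kcal/mol, is higher than that on the substituted carbon at substituted nitrogen path, 21.4 kcal/mol. As for the margin, the blind forecast of 4.0 kcal/mol for the gap by which the substituted carbon at substituted nitrogen path would lie below the other, both barriers taken in electronic energy above the separated molecules at ωB97M-V/def2-TZVP//B3LYP-D3(BJ)/def2-SVP in the gas phase, came out 2.1 kcal/mol too large.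

Now to the two transition states, each with the reacting atoms in a ring of five. Charges are IAO charges and bond orders are Wiberg bond orders in the IAO basis, at B3LYP-D3(BJ)/def2-SVP. The transition state is early in both paths. Bonding C9 to N2 gives lengths of 2.10 Å for N6-C1 and 2.18 Å for N2-C9 at the transition state of the substituted carbon at terminal nitrogen path. For that same structure, at the transition state of the substituted carbon at terminal nitrogen path, N6-C1 and N2-C9 are about equally far along. Bonding C9 to N6 gives lengths of 2.19 Å for N6-C9 and 2.08 Å for N2-C1 at the transition state of the substituted carbon at substituted nitrogen path.

Now the two barriers side by side: the barrier in electronic energy above the separated molecules at ωB97M-V/def2-TZVP//B3LYP-D3(BJ)/def2-SVP in the gas phase of the substituted carbon at substituted nitrogen path lies 1.9 kcal/mol below that of the substituted carbon at terminal nitrogen path. The substituted carbon at substituted nitrogen path is favoured over the substituted carbon at terminal nitrogen path, of the paths computed. A second pair of barrier figures is worth a look: the barrier in electronic energy above the separated molecules at B3LYP-D3(BJ)/def2-SVP in the gas phase on the substituted carbon at substituted nitrogen path, 14.3 kcal/mol, is lower than that on the substituted carbon at terminal nitrogen path, 16.1 kcal/mol. Each path ends in its ring product, and for these the reaction energy in electronic energy between the separate, relaxed molecules of the two sides at ωB97M-V/def2-TZVP//B3LYP-D3(BJ)/def2-SVP in the gas phase on the substituted carbon at terminal nitrogen path, -30.7 kcal/mol, is higher than that on the substituted carbon at substituted nitrogen path, -33.5 kcal/mol.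

Back at the transition states, the charges remain. On the nitrogen bearing the ester group, the charge on N6 at the transition state of the substituted carbon at terminal nitrogen path, -0.20 e, is more positive than that at the transition state of the substituted carbon at substituted nitrogen path, -0.24 e. The carbon bearing the acetate shows a charge of 0.03 e on C9 at the transition state of the substituted carbon at terminal nitrogen path, and the other path has a charge of 0.10 e on C9 at the transition state of the substituted carbon at substituted nitrogen path. On the open end of the azide, the charge on N2 at the transition state of the substituted carbon at terminal nitrogen path, -0.14 e, is more negative than that at the transition state of the substituted carbon at substituted nitrogen path, -0.10 e. Does the charge on N2 at the transition state go with the barrier? In this pair the lower barrier in electronic energy above the separated molecules at ωB97M-V/def2-TZVP//B3LYP-D3(BJ)/def2-SVP in the gas phase goes with the less negative charge on N2 at the transition state.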